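What happens between these two molecules, bond by bond, and what barrier do I reckon with here and on a further reaction like it?

Start with the groups at the reacting atoms, as the reaction draws them: `Fc1c(F)c(F)c([C:7]#[N+:6][S-:8])c(F)c1F.C[C:2]#[C:3]Br>>C[c:2]1[c:7](-c2c(F)c(F)c(F)c(F)c2F)[n:6][s:8][c:3]1Br`. As drawn, from left to right, this step is a 1,3-dipolar cycloaddition of a nitrile sulfide to an alkyne.

Take the nitrile sulfide. Its reacting chain is three atoms long, with C7, N6 and S8 in a row. C7 carries a pentafluorophenyl ring, a benzene ring with fluorine on each of its five remaining carbons, and a triple bond ties C7 to N6. N6 bears a formal positive charge and holds nothing beyond its two neighbours in the chain. S8 stands at the other end, bears a formal negative charge and has one bond, the one to N6.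

In the alkyne, a triple bond joins C2 and C3. C2 carries a methyl group and C3 carries a bromine atom, and neither of these carbons holds a hydrogen.

Now match the ends. The chain offers C7 and S8, and the alkyne offers C2 and C3. As drawn, C7 meets C2, the carbon with the methyl group, and S8 meets C3, the carbon with the bromine atom. So two bonds form, C7-C2 and S8-C3, and no bond breaks. The other changes lie in C7-N6 and C2-C3: each is triple on the left of the reaction and a bond of the new ring on the right.

The product has one new ring, a five-membered isothiazole with nitrogen and sulfur as neighbours. In it C7 bears the pentafluorophenyl ring, C2 the methyl group and C3 the bromine atom, and the formal charges on N6 and S8 are gone.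

In this class two molecules meet at the saddle point; level, geometries and harmonic frequencies: B3LYP-D3(BJ)/def2-SVP; ideal gases, 298.15 K, 1 atm each; barriers count from the separated molecules. A Gibbs free energy of activation adds to the electronic barrier the changes in zero-point energy, thermal enthalpy and, times minus the temperature, entropy. The barrier goes from 10.1 kcal/mol in electronic energy to 21.9 kcal/mol in free energy: by +11.8 kcal/mol. By itself the entropy term is +11.4 kcal/mol: two molecules that moved freely are one unit at the saddle point, and that motion is now vibration. Over 337 counted reactions of the class: a median of +12.0 kcal/mol, +10.6 kcal/mol to +13.8 kcal/mol for four in five; here it lies inside that range. Among these reactions a correction of +12.0 kcal/mol brought the electronic barrier to the one in free energy, within a margin of 1.8 kcal/mol, in at least four cases in five. 10.1 kcal/mol plus 12.0 kcal/mol makes 22.1 kcal/mol; computed: 21.9 kcal/mol; the gap, 0.2 kcal/mol, lies inside the margin.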